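I start from the drawing. One partner is `C=CC[N+:7](=[CH2:5])[O-:2]`. N7 carries an allyl group and stands between two reacting neighbours: C5, a bare methylene end, and O2, which bears the formal negative charge. N7 itself bears the formal positive charge. The other partner is `CCC[CH:8]=[CH2:3]`. C8 carries a propyl group and one hydrogen, and C3 is a bare methylene end. So the two alkene carbons differ: one is substituted, the other is not.

Now I write the step out: `C=CC[N+:7](=[CH2:5])[O-:2].CCC[CH:8]=[CH2:3]>>C=CC[N:7]1[CH2:5][C@H:8](CCC)[CH2:3][O:2]1`. The step drawn here, read from left to right, is a 1,3-dipolar cycloaddition of a nitrone to an alkene.

I read the new connections off the right-hand side. C5-C8 forms. O2-C3 forms. That pairs the propyl-bearing carbon C8 with C5, and the methylene end C3 with O2. C5-N7 drops to a single bond, and C8-C3 drops to a single bond. The formal charges on N7 and O2 are gone on the right. The right-hand side holds a ring of five atoms, with nitrogen and oxygen bonded to each other in it. The allyl group stays on the nitrogen, its own double bond untouched. The propyl group stays on its carbon.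

That is all the drawing gives me. Energies come in now, so I fix my terms. Unless the sentence names something else, read every energy as electronic energy at B3LYP-D3(BJ)/def2-SVP in the gas phase and every barrier as measured from the complex of the two partners. Bond orders are Wiberg bond orders in the IAO basis.

I take the atom pairs C5 and C8, O2 and C3, and look at them on the climb. The point at 25% of the stretch of the path in which the bonds change has an electronic energy at B3LYP-D3(BJ)/def2-SVP in the gas phase of 10.0 kcal/mol above the complex of the two partners, with 2.52 Å for C5-C8 (bond order 0.12), 2.41 Å for O2-C3 (0.12).

Where does the transition state lie? The transition state comes at 52% of the stretch of the path in which the bonds change.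

How high does it stand? The calculation gives a barrier that comes to 15.0 kcal/mol in electronic energy above the complex of the two partners at B3LYP-D3(BJ)/def2-SVP in the gas phase. Beside it stands a barrier that comes to 17.7 kcal/mol in electronic energy above the complex of the two partners at ωB97M-V/def2-TZVP//B3LYP-D3(BJ)/def2-SVP in the gas phase.

How far have the two forming bonds come at the transition state? At the transition state the two forming bonds stand, on average, at 39% of their change in bond order; under 40% counts as early and over 60% as late, so it is early; the per cent of the stretch measures something else, the place on the way.

I return to the same two pairs there, C5-C8 and O2-C3. The point at 52% of the stretch of the path in which the bonds change has an electronic energy at B3LYP-D3(BJ)/def2-SVP in the gas phase of 15.0 kcal/mol above the complex of the two partners, with 2.16 Å for C5-C8 (bond order 0.40), 2.14 Å for O2-C3 (0.35).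

At 52% of that stretch the path is not yet at its end: the energy there lies 38.7 kcal/mol above the minimum at the product end of the path. The step as computed has a reaction energy that comes to -23.7 kcal/mol in electronic energy between the minima at the two ends of the path at B3LYP-D3(BJ)/def2-SVP in the gas phase.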